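Question: which bonds change in `NCC(N)[O:4][CH3:1]>>[H]/[C-:1]=[O+:4]/C(N)CN.[H][H]`, and what margin belongs with the barrier of this step on a further step of its class? The reactant `[CH3:1][O:4]C(N)CN` is an open-chain ether: its methoxy group, with carbon C1 and oxygen O4, sits on a carbon that bears an amino group and an aminomethyl group. The steps of one class all share one pattern of changing bonds between the same elements; in this step a hydrogen-hydrogen bond forms, two carbon-hydrogen bonds break and a carbon-oxygen single bond becomes a double bond; the members are steps that start from one molecule, taken from two public data sets and computed anew. The class takes in which changing bonds share an atom and leaves out all else in a structure; in size the members go up to 8 non-hydrogen atoms. C1 is a methyl carbon with three hydrogens, H1a and H1b among them, and O4 is its only other neighbour. Both departing hydrogens start on this one carbon: C1-H1a breaks, C1-H1b breaks and H1a-H1b forms, which gives the small product `[H][H]`, a molecule of dihydrogen. At the saddle point, three of the four named atoms form a ring, and the other labelled atom lies outside it. What is new in the second product `[H]/[C-:1]=[O+:4]/C(N)CN` is the double bond C1-O4: C1 now bears one hydrogen and a formal negative charge, and O4 bears a formal positive charge. B3LYP-D3(BJ)/def2-SVP, gas phase, for energies, geometries and harmonic frequencies alike; in this class one molecule passes through the saddle point, and both barriers count from the minimum at the reactant end of the path. A barrier with zero-point energy is the electronic barrier plus the change in the energy that vibrations retain at absolute zero. This step's barrier goes from 86.0 kcal/mol in electronic energy to 79.3 kcal/mol with zero-point energy: by -6.7 kcal/mol. 64 steps of the class are counted: their median correction is -6.6 kcal/mol, and four of five run from -7.0 kcal/mol to -6.3 kcal/mol; this step's correction lies inside that range. A margin of 0.4 kcal/mol around the electronic barrier less 6.6 kcal/mol took in at least four in five of these steps: keep it for a further step. Checked on this step itself: 79.4 kcal/mol from the rule, 79.3 kcal/mol from the calculation, a distance of 0.1 kcal/mol, inside the margin.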